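At stake in `C[Si](C)(C)OC[C:5]#[CH:1].C[S:6][OH:7]>>C[Si](C)(C)OC/[CH:5]=[CH:1]/[S@@:6](C)=[O:7]` are three bonds: O7-H7 breaks, H7 passes to the internal alkyne carbon in the new bond C5-H7, and the terminal alkyne carbon takes up sulfur in the new bond C1-S6. The alkyne partner is the trimethylsilyl ether of propargyl alcohol. Its carbons C1 and C5 are joined by the triple bond; C1 carries one hydrogen, and C5 carries a methylene group whose carbon is bound to the ether oxygen, which in turn is bound to a silicon atom with three methyl groups. The ether oxygen stands one carbon away from C5 and two carbons away from C1. The other partner is methanesulfenic acid, in which S6 bears a methyl group and O7, and O7 bears H7. What is new in the product is a double bond between C5 and C1, drawn in the (E) form, with the former H7 on C5 and S6 on C1; S6, still bearing its methyl group and O7, is now a stereogenic sulfoxide sulfur, and S6-O7 has gone from a single to a double bond.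

For this reaction's class there is a card (the numbers of one class's reactions, counted together), made from 30 reactions that we computed ourselves; as drawn, each is a syn addition of a sulfenic acid to an alkyne over five centres, giving the vinyl sulfoxide; all of them pair a terminal alkyne with methanesulfenic acid or another sulfenic acid; the card takes, of each reaction, the path that forms the new stereogenic double bond in the (E) form; their size: 6 to 12 non-hydrogen atoms in all. Energies are electronic energies at ωB97M-V/def2-TZVP//B3LYP-D3(BJ)/def2-SVP in the gas phase; a barrier counts from the separated molecules. The barriers on the card centre on a median of 14.8 kcal/mol and, for eight of ten, stay between 10.9 kcal/mol and 16.9 kcal/mol. The card checks itself: one member is left out and estimated by the median of the rest, and so each in turn; the mean miss is 1.7 kcal/mol, and for 60% of the members the estimate comes within two kcal/mol. Left out in its turn, this reaction is given 14.9 kcal/mol. The calculation on this reaction itself puts the barrier at 13.1 kcal/mol. Among the card's barriers this one lies inside the span that holds eight of ten. The estimate stands 1.8 kcal/mol too high, which is about as large as the 1.7 kcal/mol that the card errs by on the mean. At the saddle point, for C5-H7 eight of ten of the card's reactions have 1.43 Å to 1.56 Å, the card estimates 1.46 Å, and the calculation gives 1.46 Å; for C1-S6 eight of ten of the card's reactions have 2.31 Å to 2.37 Å, the card estimates 2.34 Å, and the calculation gives 2.32 Å; for O7-H7 eight of ten of the card's reactions have 1.10 Å to 1.17 Å, the card estimates 1.16 Å, and the calculation gives 1.16 Å.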